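In `CC(C)O[CH2:5][CH2:8][S@@:2](C)=[O:3]` the carbon C5 carries the isopropoxy oxygen and the hydrogen H5, and C5 is joined to the methylene carbon C8. C8 is bonded to the sulfur S2, which also bears a methyl group and the oxygen O3. The step is drawn as `CC(C)O[CH2:5][CH2:8][S@@:2](C)=[O:3]>>CC(C)O[CH:5]=[CH2:8].C[S:2][OH:3]`. The step drawn here, read from left to right, is a sulfoxide syn elimination. In the drawing H5-O3 forms, H5-C5 breaks and C8-S2 breaks. C5-C8 rises to a double bond. The products are `C=COC(C)C` and `CSO`.

The forecaster reasoned that O3 would reach across to H5 in one cyclic transition state. It expected a step that needs no external base. It reasoned that the oxygen on C5 should make H5 somewhat easier to remove. It expected the same oxygen to begin conjugating with the forming double bond. The forecaster concluded that the barrier should sit somewhat below that of a plain alkyl sulfoxide. For the whole step the forecaster judged that the electronic energy would be uphill. It reasoned that a strong sulfur-oxygen double bond would give way to a weaker single bond. It expected conjugation of the alkoxy group with the new double bond to trim that cost somewhat.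

The height of the climb is the first question. Unless something else is named, an energy here is an electronic energy at ωB97M-V/def2-TZVP on geometries from B3LYP-D3(BJ)/def2-SVP in the gas phase, and a barrier is counted from the reactant at its lowest located minimum. For this step the calculation arrives at a barrier in electronic energy above the reactant at its lowest located minimum at ωB97M-V/def2-TZVP//B3LYP-D3(BJ)/def2-SVP in the gas phase that comes to 40.1 kcal/mol. The blind forecast of 28.0 kcal/mol for the barrier in electronic energy above the reactant at its lowest located minimum at ωB97M-V/def2-TZVP//B3LYP-D3(BJ)/def2-SVP in the gas phase was 12.1 kcal/mol too low.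

This one saddle point carries several barriers, each defined by its kind of energy and its level. Zero-point energy is the vibrational energy that a molecule keeps even at absolute zero. With that term included, the step has a barrier in electronic energy with zero-point energy above the reactant at its lowest located minimum at ωB97M-V/def2-TZVP//B3LYP-D3(BJ)/def2-SVP in the gas phase that comes to 35.8 kcal/mol. Passing to enthalpy, the calculation offers a barrier in enthalpy above the reactant at its lowest located minimum at ωB97M-V/def2-TZVP//B3LYP-D3(BJ)/def2-SVP in the gas phase that comes to 35.9 kcal/mol. The harmonic treatment of free energy yields a barrier in free energy (harmonic, 1 atm) above the reactant at its lowest located minimum at ωB97M-V/def2-TZVP//B3LYP-D3(BJ)/def2-SVP in the gas phase that comes to 35.2 kcal/mol. With the low modes handled apart, the step shows a barrier in free energy (low modes after Grimme, 1 atm) above the reactant at its lowest located minimum at ωB97M-V/def2-TZVP//B3LYP-D3(BJ)/def2-SVP in the gas phase that comes to 35.6 kcal/mol. The other standard state comes next, with a barrier in free energy (harmonic, 1 M) above the reactant at its lowest located minimum at ωB97M-V/def2-TZVP//B3LYP-D3(BJ)/def2-SVP in the gas phase that comes to 35.2 kcal/mol and a barrier in free energy (low modes after Grimme, 1 M) above the reactant at its lowest located minimum at ωB97M-V/def2-TZVP//B3LYP-D3(BJ)/def2-SVP in the gas phase that comes to 35.6 kcal/mol.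

The geometries can stay as they are while the method changes. On the geometries optimised at B3LYP-D3(BJ)/def2-SVP, the saddle point's and those of the minima on both sides, the barrier in electronic energy above the reactant at its lowest located minimum in the gas phase comes to 27.3 kcal/mol at B3LYP-D3(BJ)/def2-SVP, 34.1 kcal/mol at M06-2X/6-311+G(d,p), 36.8 kcal/mol at PBE0-D3(BJ)/def2-TZVP, 32.6 kcal/mol at ωB97X-D/def2-SVP and 40.1 kcal/mol at ωB97M-V/def2-TZVP. Each of the other levels can also be set against the level of the geometries. Going from B3LYP-D3(BJ)/def2-SVP to ωB97X-D/def2-SVP//B3LYP-D3(BJ)/def2-SVP, in electronic energy in the gas phase, raises the barrier, counted from the reactant at its lowest located minimum, by 5.3 kcal/mol. Going from B3LYP-D3(BJ)/def2-SVP to M06-2X/6-311+G(d,p)//B3LYP-D3(BJ)/def2-SVP, in electronic energy in the gas phase, raises the barrier, counted from the reactant at its lowest located minimum, by 6.8 kcal/mol. Going from B3LYP-D3(BJ)/def2-SVP to PBE0-D3(BJ)/def2-TZVP//B3LYP-D3(BJ)/def2-SVP, in electronic energy in the gas phase, raises the barrier, counted from the reactant at its lowest located minimum, by 9.5 kcal/mol.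

Where the step leads is the remaining question. The path ends with a reaction energy of 6.2 kcal/mol in electronic energy between the minima at the two ends of the path at ωB97M-V/def2-TZVP//B3LYP-D3(BJ)/def2-SVP in the gas phase. The geometry's own level has a reaction energy of -3.2 kcal/mol in electronic energy between the minima at the two ends of the path at B3LYP-D3(BJ)/def2-SVP in the gas phase. The separate molecules show a reaction energy of 12.8 kcal/mol in electronic energy between the separate, relaxed molecules of the two sides at ωB97M-V/def2-TZVP//B3LYP-D3(BJ)/def2-SVP in the gas phase. The blind forecast of 12.0 kcal/mol for the reaction energy in electronic energy between the separate, relaxed molecules of the two sides at ωB97M-V/def2-TZVP//B3LYP-D3(BJ)/def2-SVP in the gas phase was 0.8 kcal/mol too low, which counts as a hit.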